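Which groups sit on or next to the reacting atoms of `C[C:6]#[N+:2][O-:7].C[C:9]1=[CH:1]CCC1=O>>C[C:6]1=[N:2][O:7][C@@H:1]2CCC(=O)[C@:9]12C`? On the left stands `C[C:6]#[N+:2][O-:7]`, a short linear chain of C6, N2 and O7 with a methyl group on C6. N2 carries the formal plus charge and O7 the formal minus charge. Beside it stands `C[C:9]1=[CH:1]CCC1=O`, a cyclopentenone. Its ring has five atoms as drawn. C9 bears a methyl group and is bonded to the carbonyl carbon of the ring. C1, the other end of the carbon-carbon double bond, bears one hydrogen and is bonded to a ring methylene group.

As drawn, from left to right, this step is a 1,3-dipolar cycloaddition of a nitrile oxide to an alkene.

Which atoms of the two partners meet? C6 meets C9, and O7 meets C1. Two bonds form, C6-C9 and O7-C1. The first of these joins the two carbons that bear methyl groups. The second joins the oxygen end of the chain to the carbon that bears the hydrogen.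

What becomes of the bonds already present? C9-C1 drops to a single bond. C6-N2 drops from a triple to a double bond. N2-O7 is drawn as a single bond on both sides of the arrow, and the formal charges on N2 and O7 are gone in the product. No drawn bond breaks in this step.

What does the product carry at these atoms? It is `C[C:6]1=[N:2][O:7][C@@H:1]2CCC(=O)[C@:9]12C`, and its drawing has stereo marks at C1 and C9. C9 now has four carbon neighbours: its methyl group, C6, C1 and the carbonyl carbon. C1 has O7, C9, the ring methylene group and its hydrogen. C6 keeps its methyl group and is bonded to C9 and N2. The carbonyl group beside C9 is drawn unchanged on both sides.

What lies between the two ends of the path? There is a saddle point, and there the reacting atoms C6, N2, O7, C1 and C9 form a ring of five atoms. How far have C6-C9 and O7-C1 come at that point, and where does this step stand among its like?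

At B3LYP-D3(BJ)/def2-SVP in the gas phase: electronic energies, counted from the complex of the two partners; a bond's progress is the share made of its change in Wiberg bond order between the path's two ends. 17.2 kcal/mol up to the saddle point, -28.1 kcal/mol from end to end of the path. At the saddle point C6-C9 measures 2.22 Å (bond order 0.28) and O7-C1 measures 2.16 Å (bond order 0.29). On the mean the two forming bonds have come 30% of their way at the saddle point; the 1,461 steps of its class computed alike show a median of 26%, eight of ten between 21% and 31%: this step lies at the upper edge of that span, within a point of its end. Halved at the median of their reaction energies, -34.6 kcal/mol, these steps show a median of 24% at the saddle points of the more downhill half and of 29% in the other half: in this class the bonds have come less far at the saddle points of the more downhill steps; this step is of the less downhill half. Three classes computed alike, in the order of their median reaction energies, each with that median and with the median of how far the bonds have come at its saddle points: this step's class, 1,461 steps: -34.6 kcal/mol, 26%; a retro-Diels-Alder loss of an alkene from a bicyclooctadiene to an arene, 43 steps: -10.3 kcal/mol, 50%; a loss of carbon dioxide from a 1,3,4-oxathiazol-2-one to a nitrile sulfide, 44 steps: +8.6 kcal/mol, 62%. Eight of ten or more of the steps of this step's class keep within 5 points of its median; allow for as much on a next step of the class; less far the more downhill that next step is. For steps of this kind the more reliable ωB97M-V/def2-TZVP puts the reaction energy about 10 kcal/mol lower than B3LYP-D3(BJ)/def2-SVP does, which would make it about -38 kcal/mol for this step. At ωB97M-V/def2-TZVP the median reaction energy for this step's class would be about -45 kcal/mol in place of -34.6 kcal/mol. At ωB97M-V/def2-TZVP the median reaction energy for the loss of carbon dioxide from a 1,3,4-oxathiazol-2-one to a nitrile sulfide would be about +18 kcal/mol in place of +8.6 kcal/mol.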